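`CC(=O)[CH:5]=[N+:4]=[N-:2].C1CC[C:8](=[S:1])C1`

I start with the ring of five atoms in which the bonds change, C5, N4, N2, C8 and S1, and I write the whole step out: `CC(=O)[CH:5]=[N+:4]=[N-:2].C1CC[C:8](=[S:1])C1>>CC(=O)[C@H:5]1[N:4]=[N:2][C:8]2(CCCC2)[S:1]1`. As drawn, from left to right, this step is a 1,3-dipolar cycloaddition of a diazo compound to a thiocarbonyl group.

I read the drawing. C5 bears the non-reacting carbonyl group. C5-S1 forms. N2-C8 forms. That makes two new bonds. C5-N4 drops to a single bond. S1-C8 drops to a single bond.

Now the questions. How high is the barrier of this one saddle point? In which kind of energy do I quote it? From where do I count it?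

I settle the convention. The level is ωB97M-V/def2-TZVP//B3LYP-D3(BJ)/def2-SVP in the gas phase and the energies are given in electronic energy, unless something else is named; a barrier is counted from the separated molecules. On that footing the step costs an 11.8 kcal/mol barrier in electronic energy above the separated molecules at ωB97M-V/def2-TZVP//B3LYP-D3(BJ)/def2-SVP in the gas phase.

I go through the kinds of energy, one at a time. Zero-point energy comes in, and I have a 13.1 kcal/mol barrier in electronic energy with zero-point energy above the separated molecules at ωB97M-V/def2-TZVP//B3LYP-D3(BJ)/def2-SVP in the gas phase. Enthalpy is next, with a 12.6 kcal/mol barrier in enthalpy above the separated molecules at ωB97M-V/def2-TZVP//B3LYP-D3(BJ)/def2-SVP in the gas phase. The harmonic free energy gives a 25.9 kcal/mol barrier in free energy (harmonic, 1 atm) above the separated molecules at ωB97M-V/def2-TZVP//B3LYP-D3(BJ)/def2-SVP in the gas phase.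

The treatment after Grimme places each vibration's entropy between that of a harmonic oscillator and that of a free rotor, the softer the vibration the closer to the rotor, and it keeps zero-point energy and enthalpy harmonic. With that treatment I get a 26.5 kcal/mol barrier in free energy (low modes after Grimme, 1 atm) above the separated molecules at ωB97M-V/def2-TZVP//B3LYP-D3(BJ)/def2-SVP in the gas phase.

The standard state is the last thing to change. Harmonic again, I reach a 24.0 kcal/mol barrier in free energy (harmonic, 1 M) above the separated molecules at ωB97M-V/def2-TZVP//B3LYP-D3(BJ)/def2-SVP in the gas phase. With the low modes after Grimme I reach a 24.6 kcal/mol barrier in free energy (low modes after Grimme, 1 M) above the separated molecules at ωB97M-V/def2-TZVP//B3LYP-D3(BJ)/def2-SVP in the gas phase.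

The count has a second starting point, the complex of the two partners. From there the calculation has a 19.3 kcal/mol barrier in electronic energy above the complex of the two partners at ωB97M-V/def2-TZVP//B3LYP-D3(BJ)/def2-SVP in the gas phase. The same start in free energy yields a 20.8 kcal/mol barrier in free energy (low modes after Grimme, 1 M) above the complex of the two partners at ωB97M-V/def2-TZVP//B3LYP-D3(BJ)/def2-SVP in the gas phase.

How far apart do the two zeros lie? Counted from the complex of the two partners the barrier in electronic energy at B3LYP-D3(BJ)/def2-SVP in the gas phase is 11.1 kcal/mol higher than counted from the separated molecules. Keep basis-set superposition in mind: with a double-zeta basis, partners that sit close use each other's basis functions, so the complex and the saddle point both come out a few kcal/mol too low relative to the separated molecules.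

Now I turn to where the step leads. I find a reaction energy of -9.2 kcal/mol in electronic energy between the minima at the two ends of the path at B3LYP-D3(BJ)/def2-SVP in the gas phase. I also find a reaction energy of -17.6 kcal/mol in electronic energy between the minima at the two ends of the path at ωB97M-V/def2-TZVP//B3LYP-D3(BJ)/def2-SVP in the gas phase.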